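`C[N:8]([C:9](c1cccnc1)=[O:6])[SiH:4](C)C>>C/[N:8]=[C:9](\c1cccnc1)[O:6][SiH:4](C)C`

`C[N:8]([CH:9]=[O:6])[SiH:4](C)C>>C/[N:8]=[CH:9]/[O:6][SiH:4](C)C`

The two reactions shown share their class: either one, taken from left to right as drawn, is a 1,3-shift of a silyl group from nitrogen to oxygen.

Both reactions turn on the same four atoms: silicon Si4, which carries two methyl groups and a hydrogen atom; nitrogen N8, which carries a methyl group; carbon C9; and oxygen O6. The left-hand side of each is an amide with Si4 on its nitrogen: N8 is singly bonded to Si4 and to C9, and O6 is doubly bonded to C9. The right-hand side of each is an isomer of its left-hand side. The Si4-O6 bond is new there, the Si4-N8 bond is lost, N8-C9 rises to a double bond, and C9-O6 drops to a single bond. The one group that differs stands on C9: the 3-pyridyl member has a 3-pyridyl ring there, and the hydrogen member a hydrogen atom. The 3-pyridyl ring is a six-membered ring with one nitrogen atom, joined to C9 through a ring carbon that is separated from the ring nitrogen by one other ring carbon. On both sides of each reaction, this group sits directly on C9, an atom whose bonds change. Si4 lies one atom away from C9, across N8 on the left-hand side and across O6 on the right-hand side.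

The structures of reactants and products were optimised once, at B3LYP-D3(BJ)/def2-SVP, and their harmonic frequencies come from that level too; what is compared throughout is the reaction energy at B3LYP-D3(BJ)/def2-SVP in the gas phase; a difference of 1.0 kcal/mol or less is too close to call; above that, the lower reaction energy is the more negative or less positive one; a reaction energy is, for both members, the difference between the reactant and the product, each at its lowest located minimum, left-hand side subtracted from right-hand side; each free energy is that of ideal gases at 1 atm and 298.15 K. In electronic energy, 3.3 kcal/mol is computed as the reaction energy of the 3-pyridyl member, 4.7 kcal/mol as that of the hydrogen member, so that the 3-pyridyl member lies 1.4 kcal/mol lower. The reaction energies in free energy are 2.9 kcal/mol (the 3-pyridyl member) and 4.5 kcal/mol (the hydrogen member), so that the 3-pyridyl member lies 1.6 kcal/mol lower. The hydrogen member's reaction energy less the 3-pyridyl member's equals the energy of an exchange on paper, in which the hydrogen member's reaction runs forwards and the 3-pyridyl member's backwards. As the kind of energy changes, the 3-pyridyl member's reaction energy shifts by -0.4 kcal/mol, the hydrogen member's by -0.2 kcal/mol; with its sign, the difference is +1.4 kcal/mol before and +1.6 kcal/mol after the change, 0.2 kcal/mol apart. In this class, where 216 pairs of 160 reactions are counted, a reaction energy shifts by 0.9 kcal/mol in the median, a difference by 0.5 kcal/mol (sizes only); eight in ten differences change by 1.0 kcal/mol at most; a lower member can be named in electronic energy in 95 pairs: in free energy the same member is lower in 66, the other in none, and the call is too close in 29; that count includes this pair. For one more pair from the class, take the difference in free energy to be its value in electronic energy: within 1.0 kcal/mol of that value eight times out of ten; the ranking is kept in 66 of 95 ranked pairs; single reaction energies are shifted more, but less than twice as much: 0.9 kcal/mol against 0.5 kcal/mol in the median; whether the harmonic treatment is right in itself, these counts do not say. The rule, applied to this pair, misses by 0.2 kcal/mol, within the 1.0 kcal/mol allowed; in electronic energy as in free energy, the lower reaction energy belongs to the 3-pyridyl member.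

How often such an estimate holds was counted on some computed cases of the class; for further cases it may hold less often.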